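The diene `[CH2:8]=[CH:4][C:3](=[CH2:1])C` carries a methyl group on C3; its two methylene ends are C1, next to that carbon, and C8, next to C4. The second molecule, `O=C1[CH:9]=[CH:2]C(=O)C(Cl)=C1`, is a six-membered ring with two carbonyl groups and two double bonds. One of these double bonds bears a chlorine atom. The other, C2-C9, bears only hydrogen, and each of its carbons sits beside a carbonyl group.

Which bonds must change to reach `C[C:3]1=[CH:4][CH2:8][C@H:2]2C(=O)C(Cl)=CC(=O)[C@H:9]2[CH2:1]1`? C8-C2 forms and C1-C9 forms. C8-C4 drops to a single bond, C3-C1 drops to a single bond, and C2-C9 drops to a single bond, while C4-C3 rises to a double bond. The labelled reaction is `C[C:3]([CH:4]=[CH2:8])=[CH2:1].O=C1C=C(Cl)C(=O)[CH:2]=[CH:9]1>>C[C:3]1=[CH:4][CH2:8][C@H:2]2C(=O)C(Cl)=CC(=O)[C@H:9]2[CH2:1]1`.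

What shape does the saddle point have? There the reacting atoms form a ring of six atoms, and the arrangement is exo. The saddle point and the minima on both sides were optimised at B3LYP-D3(BJ)/def2-SVP; the two other levels are single points on those geometries.

How high is the barrier, and how far does its value depend on the level that is named with it? A convention is needed before any energy: energies are given in electronic energy at B3LYP-D3(BJ)/def2-SVP in the gas phase, unless something else is named, and a barrier is counted from the separated molecules.

What does leaving the geometry's own level do to the barrier? For the level that keeps the hybrid name, the calculation finds that in electronic energy in the gas phase, the change from B3LYP-D3(BJ)/def2-SVP to B3LYP/6-31G(d)//B3LYP-D3(BJ)/def2-SVP raises the barrier, counted from the separated molecules, by 10.1 kcal/mol (this shift includes the effect of dropping the dispersion correction).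

And for the remaining level? Here, in electronic energy in the gas phase, the change from B3LYP-D3(BJ)/def2-SVP to ωB97X-D/6-311+G(d,p)//B3LYP-D3(BJ)/def2-SVP raises the barrier, counted from the separated molecules, by 5.7 kcal/mol.

What, then, are the barriers themselves, taken in this order of levels? The geometry's own level has a barrier of 9.1 kcal/mol in electronic energy above the separated molecules at B3LYP-D3(BJ)/def2-SVP in the gas phase.

Next in the order stands a barrier of 19.2 kcal/mol in electronic energy above the separated molecules at B3LYP/6-31G(d)//B3LYP-D3(BJ)/def2-SVP in the gas phase.

The third computed value is a barrier of 14.7 kcal/mol in electronic energy above the separated molecules at ωB97X-D/6-311+G(d,p)//B3LYP-D3(BJ)/def2-SVP in the gas phase.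

What energy separates the two sides of the step? The optimised structures yield a -44.7 kcal/mol reaction energy in electronic energy between the separate, relaxed molecules of the two sides at B3LYP-D3(BJ)/def2-SVP in the gas phase.

The second level has a -34.7 kcal/mol reaction energy in electronic energy between the separate, relaxed molecules of the two sides at B3LYP/6-31G(d)//B3LYP-D3(BJ)/def2-SVP in the gas phase.

The third has a -47.8 kcal/mol reaction energy in electronic energy between the separate, relaxed molecules of the two sides at ωB97X-D/6-311+G(d,p)//B3LYP-D3(BJ)/def2-SVP in the gas phase.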